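The bonds to be made and broken are read from the reaction as drawn: `CC(=O)[N-:2]/[N+:1](C)=[N:4]/C.C1CC1[CH:9]=[CH2:8]>>CC(=O)[N:2]1[N:1](C)[N:4](C)[C@@H:9](C2CC2)[CH2:8]1`. As drawn, from left to right, this step is a 1,3-dipolar cycloaddition of an azimine to an alkene.

Two bonds form, N4-C9 and N2-C8, and each joins one end of the azimine's nitrogen chain to one carbon of the alkene. The drawing shows a double bond between N4 and N1 in the azimine: N4-N1 drops to a single bond. The drawing also shows a double bond between C9 and C8 in the alkene: C9-C8 drops to a single bond. No pair of atoms bonded on the left side is parted on the right. The azimine is a chain of three nitrogen atoms in the sequence N2, N1, N4, with a formal negative charge on N2 and a formal positive charge on N1. An acetyl group sits on N2, and a methyl group sits on each of N1 and N4. The alkene partner is vinylcyclopropane: C9 bears the cyclopropyl group and C8 is the methylene end. The acetyl-bearing N2 is joined to the methylene C8, and the methyl-bearing N4 to the cyclopropyl-bearing C9. The product is one neutral molecule containing a five-membered ring of three nitrogen and two carbon atoms. C9 is a stereocentre there, drawn in one configuration.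

Everything here is at B3LYP-D3(BJ)/def2-SVP in the gas phase, the geometries and harmonic frequencies too; in this class two molecules become one; the two reaction energies told here are taken between the separate, relaxed molecules of the two sides, as the product side's energy less the reactant side's. This step's reaction energy is -48.2 kcal/mol in electronic energy and -43.3 kcal/mol with zero-point energy: a correction of +4.9 kcal/mol. Zero-point energy is what vibrations hold even at absolute zero; where two molecules join, part of their translation and rotation turns into new vibrations, which add to the product side's zero-point energy. Across all classes, over 22,029 computed steps in which two molecules become one (none larger than 28 non-hydrogen atoms), the corrections centre on a median of +4.5 kcal/mol, with four in five between +3.4 kcal/mol and +5.6 kcal/mol; where no class is known, add 4.5 kcal/mol to the electronic reaction energy and keep a margin of 1.1 kcal/mol. That count is mostly of cycloadditions, though, and a whole class of any kind can lie outside its margin. +4.6 kcal/mol is the median correction of 232 counted steps of this one class; four in five of them lie from +4.2 kcal/mol to +5.1 kcal/mol; the step told here stands inside that range. Knowing the class sharpens the estimate: add 4.6 kcal/mol to the electronic reaction energy of a further step to reach the one with zero-point energy, margin 0.5 kcal/mol (how far that range reaches from its median); such a margin covers the correction alone and says nothing of how accurate either reaction energy is. The coarser rule, worked on this step, gives -43.7 kcal/mol where the calculation has -43.3 kcal/mol: 0.4 kcal/mol apart, inside the coarser rule's margin of 1.1 kcal/mol. By the class's rule the estimate is -48.2 kcal/mol plus 4.6 kcal/mol, or -43.6 kcal/mol: a gap of 0.3 kcal/mol to the computed -43.3 kcal/mol, inside that rule's margin of 0.5 kcal/mol; the nearer estimate is the class's.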